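In the step `COC(=O)C[C:6]#[N+:2][S-:9].C/[CH:3]=[CH:1]\C=O>>COC(=O)C[C:6]1=[N:2][S:9][C@@H:3](C)[C@H:1]1C=O`, which bonds change, and how high is the barrier?

On the ester partner, C6 bears a methylene group, and that methylene group links it to the carbonyl carbon of a methyl ester. C6 is triply bonded to N2, and N2 is bonded to S9, the end of the chain. As drawn, N2 carries a formal positive charge and S9 a formal negative charge. On the aldehyde partner, C1 and C3 are the two carbons of a carbon-carbon double bond. C1 bears the formyl group, C3 bears a methyl group, and each has one hydrogen. As drawn, the formyl and methyl groups are cis across C1-C3.

The chain of C6, N2 and S9 has two ends, C6 and S9, and the double bond has two ends, C1 and C3. The product shows which end goes to which: C6 is bonded to C1, the carbon with the formyl group, and S9 is bonded to C3, the carbon with the methyl group. So C6-C1 forms and S9-C3 forms, in the same step. C6-N2 drops from a triple to a double bond, and C1-C3 drops to a single bond. N2 and S9 stay bonded to each other, and the formal charges are gone from the product as drawn. The product is a five-membered ring of C6, N2, S9, C3 and C1. On this ring, the methylene group with the ester stays on C6, the formyl group on C1 and the methyl group on C3, and C1 and C3 are stereocentres. The ester and formyl groups take part in none of the bonds that change. In the transition state of this step, the carbonyl of the formyl group is s-trans to the reacting C1-C3 double bond.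

Each number in a solvent rests on single points at the gas-phase geometries, in electronic energy at B3LYP-D3(BJ)/def2-SVP, and is set against the gas phase; the barrier is counted from the complex of the two partners; up to 0.5 kcal/mol counts as about the same. For this step the calculation finds a barrier of 10.6 kcal/mol in the gas phase. With the conductor-like model, acetonitrile raises the barrier by 1.0 kcal/mol; toluene raises it by 0.5 kcal/mol: the second counts as about the same as in the gas phase. With SMD, acetonitrile raises the barrier by 1.4 kcal/mol; toluene raises it by 1.0 kcal/mol. For each solvent the two continuum models, the conductor-like one and SMD, give barriers within 0.5 kcal/mol of each other. Charges are IAO charges. The labelled atoms are C6, N2 and S9 of the ester partner and C1 and C3 of the aldehyde partner; at them C6-C1 forms, S9-C3 forms, C6-N2 drops to a double bond and C1-C3 drops to a single bond. The labelled atoms bear 0.11 e more charge, whatever its sign, at the transition state than at the reactant end of the path. Of every 100 steps computed alike whose labelled atoms bear over 0.10 e more charge, signs aside, at the transition state, acetonitrile in the conductor-like model lowers the barrier in 64, leaves it about the same in 20 and raises it in 16: this step is one of the 16 with the higher barrier; in SMD acetonitrile raises this step's barrier.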